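What happens to the bonds in `C1CC1[N+:3](=[CH2:8])[O-:5].Fc1cc(F)cc([C:6]#[N:2])c1>>Fc1cc(F)cc([C:6]2=[N:2][CH2:8][N:3](C3CC3)[O:5]2)c1`, and what barrier does this reaction have?

Two bonds have to be made, C8-N2 and O5-C6. Two bonds drawn as multiple bonds change as well: C8-N3 drops to a single bond, and the triple bond N2-C6 becomes a double bond. As drawn, from left to right, this step is a 1,3-dipolar cycloaddition of a nitrone to a nitrile.

Start with the nitrone, `[CH2:8]=[N+:3]([O-:5])C1CC1`. Its three reacting atoms are C8, N3 and O5. C8 is a methylene end, bearing two hydrogens and joined to N3 by a double bond. N3 carries a formal positive charge and also bears a cyclopropyl group, a ring of three carbon atoms. O5 is joined to N3 by a single bond and carries a formal negative charge.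

The nitrile, `[N:2]#[C:6]c1cc(F)cc(F)c1`, brings the other two reacting atoms. C6 is joined to N2 by a triple bond, and N2 has no further substituent. C6 also bears a benzene ring, and that ring carries two fluorine atoms, each meta to the cyano group. The cyclopropyl group and the fluorinated benzene ring stand unchanged on both sides as drawn.

At the transition state, the reacting atoms C8, N3, O5, C6 and N2 form a ring of five atoms.

The product, `Fc1cc(F)cc([C:6]2=[N:2][CH2:8][N:3](C3CC3)[O:5]2)c1`, holds a new ring of five atoms, in the order C6, N2, C8, N3, O5. In it, C6 bears the fluorinated benzene ring, O5 and a double bond to N2. C8 is a methylene group between N2 and N3, and N3 keeps its cyclopropyl group. The drawn product carries no formal charge.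

B3LYP-D3(BJ)/def2-SVP, gas phase, for energies, geometries and harmonic frequencies alike; in this class two molecules meet at the saddle point, and both barriers count from the separated molecules. The energy that vibrations keep at absolute zero, the zero-point energy, differs between starting point and saddle point: that difference is added. This reaction's barrier: 8.6 kcal/mol in electronic energy, 10.0 kcal/mol with zero-point energy; the correction is +1.4 kcal/mol. 49 reactions counted for the class: a median correction of +1.5 kcal/mol, four in five between +1.1 kcal/mol and +1.7 kcal/mol. A margin of 0.4 kcal/mol around the electronic barrier plus 1.5 kcal/mol took in at least four in five of these reactions: keep it for a further reaction. Here: 8.6 kcal/mol plus 1.5 kcal/mol makes 10.1 kcal/mol, against 10.0 kcal/mol computed: 0.1 kcal/mol apart, inside the margin.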